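Which bonds between the labelled atoms have to be made and broken in `COC[C@@H:8]1[C:3](=O)[C:2](C)=[C:9]1C>>COC/[CH:8]=[C:9](/C)[C:2](C)=[C:3]=O`, and how far does the barrier of this step move between two kinds of calculation?

The bond that has to break is C3-C8. No pair of atoms that lies apart in the reactant has to be joined. C3-C2 rises to a double bond, C9-C8 rises to a double bond, and C2-C9 drops to a single bond. The step drawn here, read from left to right, is an electrocyclic ring opening of a cyclobutenone to a vinylketene.

Now take the reactant atom by atom. Its ring has four members: C3, C2, C9 and C8. C3 is the carbonyl carbon, doubly bonded to its oxygen, and its other two bonds are the ring bonds to C2 and C8. C2 and C9 are the two ends of the ring's carbon-carbon double bond, and each of them bears a methyl group. C8 is the saturated ring carbon: it bears a hydrogen and a methoxymethyl group, and as drawn it is a stereocentre.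

What is new in the product is an open chain with two new double bonds. C3 now stands between its oxygen and C2, double-bonded to both, and so it bears no other group. A double bond now joins C9 to C8, and it is drawn with the methoxymethyl group on C8 trans to the methyl group on C9.

Gas phase, electronic energies, barriers from the reactant at its lowest located minimum; the geometries come from B3LYP-D3(BJ)/def2-SVP. At B3LYP-D3(BJ)/def2-SVP this step's barrier is 28.4 kcal/mol, at ωB97M-V/def2-TZVP 30.7 kcal/mol: a move by +2.3 kcal/mol. Its class, 578 steps computed alike, has a median of +3.4 kcal/mol for that change, with eight of ten from +2.4 kcal/mol to +4.4 kcal/mol: this step lies under the lower end of that span. For a next step of this class computed alike: add the class's median to the barrier at B3LYP-D3(BJ)/def2-SVP and allow for 1.0 kcal/mol: so near the sum came to the barrier at ωB97M-V/def2-TZVP in eight of ten or more of these steps. On this step itself 28.4 kcal/mol with the median added gives 31.8 kcal/mol, 1.1 kcal/mol from the 30.7 kcal/mol at ωB97M-V/def2-TZVP: outside that allowance.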